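In `CC[C:6](=[O:8])[C@@:1](O)([O-:4])[CH:3](C)C>>CC[C@:6]([O-:8])([C:1](O)=[O:4])[CH:3](C)C`, C3-C6 has to form and C1-C3 has to break. As drawn, from left to right, this step is a 1,2-shift of a carbon group in the hydroxide adduct of an aliphatic 1,2-diketone, the migration step of the benzilic acid rearrangement. C3 is the methine carbon of the isopropyl group. It leaves C1, which carries the hydroxyl group and the oxide oxygen O4, and arrives at C6, the carbonyl carbon bearing the ethyl group. As drawn, O4-C1 rises to a double bond and C6-O8 drops to a single bond, and the formal negative charge sits on O4 at the left and on O8 at the right.

Does C3 pass from C1 to C6 in a single movement, or with a stop on the way? The path runs in one stage. What, then, does the one saddle point between the two ends look like? The saddle point shows C3-C6 at 2.30 Å and C1-C3 at 2.14 Å at the transition state. For scale, the calculation has C1-C3 measuring 1.56 Å at the reactant end of the path and C3-C6 measuring 1.60 Å at the product end of the path.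

Lengths of two different bonds make a poor common yardstick, and a second measure is needed. By bond order is meant the Wiberg bond order in the IAO basis, by charge the IAO charge, at B3LYP-D3(BJ)/ma-def2-SVP (with p functions on hydrogen). Which of the two bonds has moved further? The optimised structure carries a bond order of 0.26 for C3-C6 at the transition state and a bond order of 0.37 for C1-C3. On the scale of each bond's own change, C3-C6 stands at 29% of its change in bond order, while C1-C3 stands at 61% of its change in bond order. As for the sequence, along the path C1-C3 changes before C3-C6. And the two carbon-oxygen bonds? The computed structure has a bond order of 1.43 for O4-C1 at the transition state and a bond order of 1.51 for C6-O8.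

What happens to the charge on the carbon in transit? The calculation has C3 with a charge of -0.11 e at the reactant end of the path and C3 with a charge of -0.18 e at the transition state.

Where does this point lie between reactant and product? The two forming and breaking bonds have made 45% of their change in bond order on average, and the transition state is central.

How high is the climb, and how much does that depend on the functional? The setting, unless another is named: electronic energy, ωB97M-V/def2-TZVP//B3LYP-D3(BJ)/ma-def2-SVP (with p functions on hydrogen), a conductor-like polarizable continuum model of water; a barrier is measured from the reactant at its lowest located minimum; the geometries were optimised in that medium too. In the calculation, level after level on the same structures (the saddle point and the minima on both sides, from B3LYP-D3(BJ)/ma-def2-SVP (with p functions on hydrogen)), the barrier in electronic energy above the reactant at its lowest located minimum in a conductor-like polarizable continuum model of water reads 20.3 kcal/mol at B3LYP-D3(BJ)/ma-def2-SVP (with p functions on hydrogen), 19.4 kcal/mol at B3LYP-D3(BJ)/def2-TZVP, 20.7 kcal/mol at PBE0-D3(BJ)/def2-TZVP, 23.7 kcal/mol at ωB97X-D/def2-TZVP and 25.0 kcal/mol at ωB97M-V/def2-TZVP.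

Where does the step end? The computed path closes with a reaction energy of -4.9 kcal/mol at ωB97M-V/def2-TZVP//B3LYP-D3(BJ)/ma-def2-SVP (with p functions on hydrogen) in a conductor-like polarizable continuum model of water, in electronic energy, between the reactant and the product, each at its lowest located minimum.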